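`COc1ccc(/[CH:9]=[CH:2]/[O:6][CH2:1][C:4]#[CH:3])cc1>>COc1ccc([C@H:9]([CH:3]=[C:4]=[CH2:1])[CH:2]=[O:6])cc1`

`Cl/[CH:9]=[CH:2]/[O:6][CH2:1][C:4]#[CH:3]>>Cl[C@H:9]([CH:3]=[C:4]=[CH2:1])[CH:2]=[O:6]`

As drawn, from left to right, either reaction is a propargyl Claisen-type [3,3]-sigmatropic rearrangement to an allene.

The 4-methoxyphenyl member and the chloro member differ in one group, the substituent on C9: a 4-methoxyphenyl ring in one reactant and a chlorine atom in the other. The rest of the two reactants is identical. Each is a propargyl vinyl ether: the carbon-carbon double bond C9-C2 carries O6 on C2, and O6 is joined through the methylene carbon C1 to C4, which is linked by a triple bond to the terminal carbon C3. In both reactions C9-C3 forms and O6-C1 breaks, and C9, C2, O6, C1, C4 and C3 make up a ring of six atoms at the transition state. C2-O6 rises to a double bond, as does C1-C4; C9-C2 drops to a single bond, and the triple bond C4-C3 becomes a double bond. The varied group sits directly on a reacting atom: C9 is the atom that gains the new bond to C3. Both products are aldehydes, with O6 as the carbonyl oxygen on C2. In each, C9 bears the aldehyde carbon C2, its hydrogen, the varied group and the allene C3, C4, C1, which ends in the methylene carbon C1.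

The kind of energy and the medium stay the same throughout: electronic energy, in the gas phase; both members' barriers are counted from the reactant at its lowest located minimum; the geometries come from B3LYP-D3(BJ)/def2-SVP for both levels; a gap is called only where it is larger than 1.0 kcal/mol.

At B3LYP/def2-SVP one finds a barrier of 29.6 kcal/mol for the 4-methoxyphenyl member and of 28.2 kcal/mol for the chloro member; the gap is 1.4 kcal/mol, and the lower barrier is the chloro member's.

The 4-methoxyphenyl member's barrier stands at 26.2 kcal/mol and the chloro member's at 25.6 kcal/mol at B3LYP-D3(BJ)/def2-SVP; the gap, 0.6 kcal/mol, is too close to call.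

From B3LYP/def2-SVP to B3LYP-D3(BJ)/def2-SVP the 4-methoxyphenyl member's barrier moves by -3.4 kcal/mol and the chloro member's by -2.6 kcal/mol; with its sign, as the chloro member's barrier less the 4-methoxyphenyl member's, the gap reads -1.4 kcal/mol and then -0.6 kcal/mol: a move of 0.8 kcal/mol.

Across 79 counted pairs of 54 reactions in this class, a barrier's move has a median size of 2.8 kcal/mol, a gap's move one of 0.6 kcal/mol, and eight of ten gaps move by no more than 0.9 kcal/mol; among the 65 pairs with a called gap at B3LYP/def2-SVP the order is the same at B3LYP-D3(BJ)/def2-SVP for 59, the other way round for none and too close to call for 6; this pair is one of those counted.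

Should a further pair of this class come up, what the gap is at B3LYP/def2-SVP serves as the estimate at B3LYP-D3(BJ)/def2-SVP, and 0.9 kcal/mol is what eight of ten keep within; a single barrier is another matter: its median move, 2.8 kcal/mol, is at least twice the gap's, 0.6 kcal/mol; what is counted is how the change of level carries through a pair, not the error of either level.

Worked on this pair: a move of 0.8 kcal/mol, within the 0.9 kcal/mol that eight of ten keep; the order of the two is called at B3LYP/def2-SVP and too close to call at B3LYP-D3(BJ)/def2-SVP.

How often such an estimate holds was counted on some computed cases of the class; for further cases it may hold less often.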